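Every bond stays in place on both sides of this step, and the cyclopentane ring with its hydroxyl groups rides along on the amine nitrogen. Here is the drawing we work from: `[cH:2]1cccc2[n:5]1[c:4]([cH:7]n2)-[c:9]1[c:10]([NH:8][C@@H]2C[C@@H]([C@H]([C@H]2O)O)CO)nc(n[cH:1]1)N`. Both energies and geometries were obtained with OrbMol v2, a neural network potential. We mark C4-C9 as the moving bond: it joins the pyrimidine ring, which carries an amino group, to the five-membered ring of the fused bicycle. What happens here is the passage of two joined aromatic rings through one plane. Of the four atoms beside the axis, C7 bears a hydrogen, N5 belongs to a fused ring, C1 bears a hydrogen and C10 bears a nitrogen substituent. Going through the plane brings N5 past C1 and C7 past C10. Only this passage was computed, not the one that brings N5 past C10.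

The forecaster looked at the drawing and judged the axis crowded on both flanks. The peri hydrogen H2 beside N5 projected back toward the pyrimidine and seemed the worst contact, while H7 on C7 was held away by the wide exterior angles of the five-membered ring. The secondary amine on C10 was thought to keep its cyclopentyl group toward the ring nitrogen, leaving H8 aimed at the axis. In the passage through the plane the forecaster paired H2 with H1 and H7 with H8, and rated this the milder of the flat forms, as the amine met the splayed H7 and not H2. The rings were taken to start well twisted, with conjugation pulling toward flatness and the peri contact and the amine resisting it. A moderate barrier was forecast, since splayed angles, a stretched bond and a small adjustment at the amine relieved much of the strain, and better conjugation between the electron-rich fused ring and the pyrimidine repaid part of the cost.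

The potential stands in for ωB97M-V/def2-TZVPD. We now follow the geometry through the turn. At the top the angle between the two ring planes comes to 2°; it is about 80° at the outset and about 70° at the finish. At the top the dihedral angle N5-C4-C9-C10 comes to 179°. At the top, where N5 meets C1, H2···H1 is down to 1.71 Å. Where C7 passes C10, H7···H8 closes to 1.77 Å at the top. C4-C9 keeps the value 1.47 Å from start to end. At the outset the angle C4-C9-C1 is 124°, at the top 125°, at the finish 123°. Next we read the energy along the path. Barriers start from the starting form, in gas-phase electronic energy. The path crosses a saddle point 12.2 kcal/mol above the start. The path was followed from one initial conformer. The end lies at 0.1 kcal/mol against the start, which counts as level. We finish by holding the forecast against these values. On the barrier the forecaster said 6.5 kcal/mol, which is 5.7 kcal/mol too low. The guess of 50° for the twist at the start was about 30° too narrow.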